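We start at the reactant end of the path, with two separate molecules on the board, `[CH2-]/[N+](C)=C/C` and `CC#Cc1ccco1`, and we write the whole step out with labels on the reacting atoms: `C/[N+:6]([CH2-:1])=[CH:4]\C.C[C:9]#[C:5]c1ccco1>>C[N:6]1[CH2:1][C:5](c2ccco2)=[C:9](C)[C@@H:4]1C`.

The step drawn here, read from left to right, is a 1,3-dipolar cycloaddition of an azomethine ylide to an alkyne.

Let us walk along the left-hand side slowly. In the ylide, N6 carries a methyl group and stands between two carbons. C1 is a methylene end with the formal negative charge. C4 carries a hydrogen and a methyl group and is joined by a double bond to N6, which has the formal positive charge. In the alkyne, C5 and C9 share a triple bond; C5 carries the furan ring and C9 carries a methyl group.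

Now the right-hand side. We count a ring of five atoms: N6, C1, C5, C9 and C4, one nitrogen and four carbons. C1 now has C5 as a neighbour, and C4 has C9. Two bonds form, C4-C9 and C1-C5. C4-N6 drops to a single bond, and C9-C5 goes from a triple bond to a double bond as drawn. C4 is a stereocentre in the ring as drawn. The furan ring is drawn alike on both sides.

Two conventions go on the board next. Unless something else is named, barriers are counted from the complex of the two partners and given in electronic energy, in the gas phase, at B3LYP-D3(BJ)/def2-SVP. Bond orders are Wiberg bond orders in the IAO basis.

Where on the way does the transition state lie? The transition state lies at 25% of the stretch of the path in which the bonds change. Our eyes go to C4 and C9, and to C1 and C5. Once 25% of the stretch of the path in which the bonds change lies behind, the electronic energy at B3LYP-D3(BJ)/def2-SVP in the gas phase has come to 3.5 kcal/mol above the complex of the two partners; C4-C9 measures 2.56 Å (bond order 0.17), C1-C5 measures 2.62 Å (0.15). The climb comes out as a 3.5 kcal/mol barrier at B3LYP-D3(BJ)/def2-SVP in the gas phase, in electronic energy, above the complex of the two partners, and right beside it we write a 4.0 kcal/mol barrier at ωB97M-V/def2-TZVP//B3LYP-D3(BJ)/def2-SVP in the gas phase, in electronic energy, above the complex of the two partners.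

At the transition state, which of the two new bonds has come further? At the transition state, C4-C9 and C1-C5 are about equally far along. Do C4-C9 and C1-C5 change together along the path, or one after the other? Along the path C4-C9 and C1-C5 change together. And where along the stretch does each bond reach the midpoint of its change? C4-C9 has made half of its change by 53% of the stretch of the path in which the bonds change, and C1-C5 has made half of its change by 57% of that stretch. Along the path the bonds change in one stage.

We turn again to the pairs C4 and C9, C1 and C5. Once 73% of the stretch of the path in which the bonds change lies behind, the electronic energy at B3LYP-D3(BJ)/def2-SVP in the gas phase has come to 23.1 kcal/mol below the complex of the two partners; C4-C9 measures 1.94 Å (bond order 0.74), C1-C5 measures 1.95 Å (0.71).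

From the point at 73% of that stretch the energy has 53.3 kcal/mol yet to fall to the minimum at the product end of the path. For the whole step, we write down a reaction energy of -76.4 kcal/mol at B3LYP-D3(BJ)/def2-SVP in the gas phase, in electronic energy, between the minima at the two ends of the path.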